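Seeing `CC(=O)[CH:2]=[N+:1]=[N-:5].c1cncc(C[C:8]#[CH:9])c1>>CC(=O)[C@H:2]1[N:1]=[N:5][C:8](Cc2cccnc2)=[CH:9]1`, the forecaster reasoned that the barrier would be set by the distortion of both molecules and by the match of their frontier orbitals.

As drawn, from left to right, this step is a 1,3-dipolar cycloaddition of a diazo compound to an alkyne.

Partner A is `CC(=O)[CH:2]=[N+:1]=[N-:5]`, which bears N1, C2 and N5, and partner B is `[CH:9]#[C:8]Cc1cccnc1`, which bears C8 and C9. C2-C9 and N5-C8 are the two bonds that form, and they close a five-membered ring. C2-N1 drops to a single bond. The triple bond C9-C8 becomes a ring double bond. C2 carries the acetyl group, and a methylene links C8 to the pyridine ring.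

How high should the climb be? The forecaster reasoned that the acetyl group on C2 would lower the empty orbital of partner A, and it reasoned that the alkyne of partner B would serve as the donor. The forecaster argued that the acetyl group would also make partner A reluctant to give up its conjugation. That cost was expected to push the barrier up.

Which of the two new bonds should be the shorter at the transition state? The forecaster reasoned that the empty orbital of partner A would be concentrated on C2 (probably a mistake, since in a diazo ketone it lies more on the nitrogens) and that the filled orbital of partner B would be concentrated on C9. It concluded that C2-C9 would be the shorter of the two and that N5-C8 would be the longer.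

What should the transition state look like? The forecaster judged that both distances would remain beyond bonding, with the ring only partly closed. It concluded from these distances and the barrier that the transition state would be central.

How high does the step climb? Unless something else is named, an energy here is an electronic energy at PBE0-D3(BJ)/def2-TZVP on geometries from B3LYP-D3(BJ)/def2-SVP in the gas phase and a barrier is counted from the separated molecules. The path has a single stage. The full step comes with a reaction energy of -52.8 kcal/mol in electronic energy between the separate, relaxed molecules of the two sides at PBE0-D3(BJ)/def2-TZVP//B3LYP-D3(BJ)/def2-SVP in the gas phase. At the saddle point, the 21.5 kcal/mol of electronic energy to distort partner A, the 9.0 kcal/mol of electronic energy to distort partner B and the electronic interaction energy of -17.5 kcal/mol between them add up to the barrier of 13.0 kcal/mol in electronic energy above the separated molecules at B3LYP-D3(BJ)/def2-SVP in the gas phase. For the barrier itself, on the geometries optimised at B3LYP-D3(BJ)/def2-SVP, the saddle point's and those of the minima on both sides, the barrier in electronic energy above the separated molecules in the gas phase comes to 13.0 kcal/mol at B3LYP-D3(BJ)/def2-SVP, 19.4 kcal/mol at B3LYP/6-31G(d), 18.9 kcal/mol at M06-2X/def2-TZVP, 16.8 kcal/mol at ωB97M-V/def2-TZVP and 14.6 kcal/mol at PBE0-D3(BJ)/def2-TZVP. The blind forecast of 20.0 kcal/mol for the barrier in electronic energy above the separated molecules at PBE0-D3(BJ)/def2-TZVP//B3LYP-D3(BJ)/def2-SVP in the gas phase came out 5.4 kcal/mol too high.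

Now the two new bonds. The optimised saddle point has C2-C9 at 2.20 Å at the transition state. The forecast of 2.25 Å for C2-C9 came out 0.05 Å too long, which counts as a hit. The same structure shows N5-C8 at 2.26 Å. The forecast of 2.55 Å for N5-C8 came out 0.29 Å too long. At the other end of the path come C2-C9 at 1.49 Å at the product end of the path and N5-C8 at 1.43 Å.

How far have these bonds come at the saddle point? By bond order is meant the Wiberg bond order in the IAO basis, by charge the IAO charge, at B3LYP-D3(BJ)/def2-SVP. The calculation assigns a bond order of 0.32 for C2-C9 at the transition state and a bond order of 0.28 for N5-C8. C2-C9 has covered 31% of the way to its product bond order, and N5-C8 has covered 25% of the way to its product bond order. On average the two forming bonds stand at 28% of their change in bond order. The same structure has a synchronicity of 0.89 at the transition state. On the look of this saddle point, the blind forecast that the transition state would be central does not hold: the transition state is early.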